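Let us begin at the board with what the forecaster has in hand: the structures, the bonds that change, the level, the medium and the questions asked. What it cannot see is any number from the calculation. We write the step out in full: `O=C1CC[N+:9](=[CH2:6])[N-:1]1.C[C:7]#[C:2]CC#N>>C[C:7]1=[C:2](CC#N)[CH2:6][N:9]2CCC(=O)[N:1]21`. As drawn, from left to right, this step is a 1,3-dipolar cycloaddition of an azomethine imine to an alkyne. Partner A is `[CH2:6]=[N+:9]1CCC(=O)[N-:1]1`, which bears N1, C6 and N9, and partner B is `C[C:7]#[C:2]CC#N`, which bears C2 and C7.

Now we read the drawing. In partner A, N1 carries the formal negative charge and is bonded to the carbonyl carbon of a five-membered ring. N9 carries the formal positive charge and is double-bonded to the methylene carbon C6. In partner B, C7 bears the methyl group and C2 bears the cyanomethyl group. The bonds C6-C2 and N1-C7 form, C6-N9 drops to a single bond, and C2-C7 goes from triple to double as drawn. The product holds two five-membered rings that share the nitrogen-nitrogen bond.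

The forecaster reasoned that N1 would be the nucleophilic end of the dipole and C6 the electrophilic end. It reasoned that N1 would attack C7 and push density onto C2. The forecaster thought the cyanomethyl group would stabilise the negative character developing there. It judged that a carbon-carbon contact would have the longer reach, and it expected the two distances to stay close. The forecaster assumed that the alkyne would be only weakly activated and the cyclic dipole stabilised. It reasoned that bending the linear alkyne would cost energy, and it thought the barrier would reflect both points. The forecaster pictured both new bonds partly made, and it concluded that the transition state would be central.

We turn to the optimised saddle point and take the carbon-carbon contact. The structure has a C6-C2 distance of 2.14 Å at the transition state. The forecast of 2.30 Å for C6-C2 turned out 0.16 Å too long. The contact between nitrogen and carbon comes next, and here the calculation has an N1-C7 distance of 2.35 Å. For this distance, the forecast of 2.25 Å for N1-C7 turned out 0.10 Å too short, which counts as a hit. The guess that the carbon-carbon contact would be the longer of the two does not hold: at this saddle point it is the shorter. In the closed ring we find a C6-C2 distance of 1.52 Å at the product end of the path and an N1-C7 distance of 1.40 Å.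

Distances are one view of the saddle point, and bond orders are another. For those we fix the convention: the bond orders are of Wiberg's kind, in the IAO basis and the charges are IAO charges, at B3LYP-D3(BJ)/def2-SVP. The two forming bonds show a C6-C2 bond order of 0.36 at the transition state and an N1-C7 bond order of 0.23. The two multiple bonds of the partners show a C6-N9 bond order of 1.39 and a C2-C7 bond order of 2.42. C6-C2 has covered 36% of the way to its product bond order, and N1-C7 has covered 22% of the way to its product bond order. On average the two forming bonds stand at 29% of their change in bond order. The balance between the two forming bonds is a synchronicity of 0.76 at the transition state. The blind forecast that the transition state would be central does not hold: the saddle point is early.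

Before the energies, we look at the frontier orbitals of the two partners. The gap from the HOMO of partner A to the LUMO of partner B at B3LYP-D3(BJ)/def2-SVP, 6.5 eV, is larger than the gap from the HOMO of partner B to the LUMO of partner A at B3LYP-D3(BJ)/def2-SVP, 5.8 eV. And what is the shape of the route itself? The path has a single stage.

Now we can ask how high the climb is and where the step ends. Unless something else is named, barriers are counted from the complex of the two partners and given in electronic energy with zero-point energy, in the gas phase, at ωB97M-V/def2-TZVP//B3LYP-D3(BJ)/def2-SVP. Over the whole step the calculation has a reaction energy of -46.7 kcal/mol in electronic energy with zero-point energy between the minima at the two ends of the path at ωB97M-V/def2-TZVP//B3LYP-D3(BJ)/def2-SVP in the gas phase. We can also place the step in a continuum medium. At B3LYP-D3(BJ)/def2-SVP, in electronic energy, the SMD (solvation model based on density) continuum model of toluene in place of the gas phase raises the barrier, counted from the separated molecules, by 3.6 kcal/mol. At B3LYP-D3(BJ)/def2-SVP, in electronic energy, the SMD (solvation model based on density) continuum model of acetonitrile in place of the gas phase raises the barrier, counted from the separated molecules, by 6.7 kcal/mol. Back in the gas phase, we compare the functionals and basis sets on one set of structures. On the geometries optimised at B3LYP-D3(BJ)/def2-SVP, the saddle point's and those of the minima on both sides, the barrier in electronic energy with zero-point energy above the complex of the two partners in the gas phase comes to 17.0 kcal/mol at B3LYP-D3(BJ)/def2-SVP, 18.9 kcal/mol at B3LYP-D3(BJ)/def2-TZVP, 17.4 kcal/mol at M06-2X/6-31G(d), 19.8 kcal/mol at ωB97X-D/6-311+G(d,p) and 19.6 kcal/mol at ωB97M-V/def2-TZVP. The blind forecast of 18.0 kcal/mol for the barrier in electronic energy with zero-point energy above the complex of the two partners at ωB97M-V/def2-TZVP//B3LYP-D3(BJ)/def2-SVP in the gas phase turned out 1.6 kcal/mol too low, which counts as a hit.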